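Notes to self on what "the barrier" means for this cycloaddition. Start with the drawn structures. The diene is `Cl[c:7]1[cH:3][cH:1][cH:2]o1`, a five-membered ring with one oxygen; C7 carries the chlorine and sits next to the ring oxygen, C2 is the other carbon next to oxygen and carries a hydrogen, and C3 and C1 lie between them. The partner is `[CH2:5]=[C:6](F)C(=O)OC`: C6 carries both the fluorine and the methyl ester group, C5 is a plain methylene end. Two bonds form, C7-C5 and C2-C6. C5-C6 drops to a single bond, as do C7-C3 and C1-C2, and C3-C1 rises to a double bond. The product `COC(=O)[C@@:6]1(F)[CH2:5][C@:7]2(Cl)[CH:3]=[CH:1][C@H:2]1O2` keeps the oxygen as a bridge between C7 and C2. The reacting atoms form a ring of six at the saddle point, and the approach is exo, with the ester s-cis.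

The forecaster reasoned that the ring of the diene gives up its cyclic stabilisation on the way to the saddle point, which should make it a reluctant partner. It reasoned that fluorine and ester on the alkene would speed the addition, while the chlorine was thought to slow it mildly. The forecaster concluded that the barrier should be that of a moderately activated case. For the reaction energy it expected a mild release, since the forecaster thought the product regains only an ether bridge.

Convention before any number: barriers are counted from the separated molecules; unless something else is named they are given in electronic energy, in the gas phase, at ωB97M-V/def2-TZVP//B3LYP-D3(BJ)/def2-SVP. For the saddle point the calculation gives a barrier of 19.7 kcal/mol in electronic energy above the separated molecules at ωB97M-V/def2-TZVP//B3LYP-D3(BJ)/def2-SVP in the gas phase. On the height: the blind forecast of 22.0 kcal/mol for the barrier in electronic energy above the separated molecules at ωB97M-V/def2-TZVP//B3LYP-D3(BJ)/def2-SVP in the gas phase was 2.3 kcal/mol too high. Across the whole step there is a reaction energy in electronic energy between the separate, relaxed molecules of the two sides at ωB97M-V/def2-TZVP//B3LYP-D3(BJ)/def2-SVP in the gas phase that comes to -17.0 kcal/mol. The blind forecast of -11.0 kcal/mol for the reaction energy in electronic energy between the separate, relaxed molecules of the two sides at ωB97M-V/def2-TZVP//B3LYP-D3(BJ)/def2-SVP in the gas phase was 6.0 kcal/mol too high.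

Now the kind of energy. Zero-point energy comes in with a barrier of 20.6 kcal/mol in electronic energy with zero-point energy above the separated molecules at ωB97M-V/def2-TZVP//B3LYP-D3(BJ)/def2-SVP in the gas phase. Next in line is a barrier of 20.1 kcal/mol in enthalpy above the separated molecules at ωB97M-V/def2-TZVP//B3LYP-D3(BJ)/def2-SVP in the gas phase. The free energy of activation is the free-energy difference between the transition state and the chosen starting point, thermal and entropic terms included, at a stated standard state. With all modes harmonic I get a barrier of 34.0 kcal/mol in free energy (harmonic, 1 atm) above the separated molecules at ωB97M-V/def2-TZVP//B3LYP-D3(BJ)/def2-SVP in the gas phase. Changing the standard state leaves a barrier of 32.1 kcal/mol in free energy (harmonic, 1 M) above the separated molecules at ωB97M-V/def2-TZVP//B3LYP-D3(BJ)/def2-SVP in the gas phase. Treating the low modes separately yields a barrier of 32.6 kcal/mol in free energy (low modes after Grimme, 1 M) above the separated molecules at ωB97M-V/def2-TZVP//B3LYP-D3(BJ)/def2-SVP in the gas phase.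

Then the starting point of the count. The two molecules can form a complex, and from there the same saddle point shows a barrier of 24.8 kcal/mol in electronic energy above the complex of the two partners at ωB97M-V/def2-TZVP//B3LYP-D3(BJ)/def2-SVP in the gas phase. The free-energy version of that count is a barrier of 27.9 kcal/mol in free energy (harmonic, 1 M) above the complex of the two partners at ωB97M-V/def2-TZVP//B3LYP-D3(BJ)/def2-SVP in the gas phase.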